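Look at what sits on the reacting atoms in this reaction: `C/[N+:1]([O-:5])=[CH:8]/C1CC1.CC(=O)[C:7]#[CH:2]>>CC(=O)[C:7]1=[CH:2][O:5][N:1](C)[C@@H:8]1C1CC1`. As drawn, from left to right, this step is a 1,3-dipolar cycloaddition of a nitrone to an alkyne.

Start with the nitrone, `C/[N+:1]([O-:5])=[CH:8]/C1CC1`. What is attached to its nitrogen? N1 bears a methyl group, a single bond to O5 and a double bond to C8, and it carries the formal positive charge, while O5 carries the formal negative charge. And the carbon end? C8 bears one hydrogen and a cyclopropyl group, a three-membered ring that stands unchanged on both sides of the arrow.

Now take the alkyne, `CC(=O)[C:7]#[CH:2]`. Its triple bond runs between C7 and C2. C7 bears an acetyl group, joined through the carbonyl carbon, and C2 is the terminal carbon, with one hydrogen. The alkyne thus offers two ends, and the nitrone offers two ends, C8 and O5. Which end meets which? The labels tell you: C8 meets C7, the carbon with the acetyl group, and O5 meets C2, the carbon with the hydrogen.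

Which bonds change? Two bonds form, C8-C7 and O5-C2. C8-N1 drops to a single bond, and C7-C2 drops to a double bond.

What do you have on the right of the arrow? A new five-membered ring runs through C7, C2, O5, N1 and C8, and the formal charges are gone. N1 is a neutral ring nitrogen with its methyl group, C2 keeps its hydrogen, C7 keeps the acetyl group, and C8 is a stereocentre with its hydrogen and cyclopropyl group.

Geometries from B3LYP-D3(BJ)/def2-SVP; on them electronic energies in the gas phase, barriers from the separated molecules. From B3LYP-D3(BJ)/def2-SVP to ωB97M-V/def2-TZVP this step's barrier goes from 2.2 kcal/mol to 6.5 kcal/mol: by +4.3 kcal/mol. The class's own record, 194 steps computed alike: a median move of +4.8 kcal/mol, eight of ten from +3.5 kcal/mol to +5.6 kcal/mol: this step lies inside that span. A next step of this class computed alike: its barrier at B3LYP-D3(BJ)/def2-SVP plus the class's median, give or take 1.3 kcal/mol, is what to expect at ωB97M-V/def2-TZVP: it held in eight of ten or more of these steps. This step's own sum, 7.0 kcal/mol, misses its barrier at ωB97M-V/def2-TZVP by 0.5 kcal/mol: within the allowance; with nothing added the two barriers lie 4.3 kcal/mol apart; this step is itself among the 194 steps counted.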